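One bond has to be broken in `CO[C@@H:4]1[CH:1]=[C:8](C(F)(F)F)[O:2]1>>CO/[CH:4]=[CH:1]/[C:8](C(F)(F)F)=[O:2]`, namely O2-C4, and no bond between new partners has to be made.

The step drawn here, read from left to right, is a four-electron ring opening of a 2H-oxete.

What is the reactant? It is a four-membered ring of O2, C4, C1 and C8, with its one double bond between C1 and C8. C4 is a stereocentre and bears a methoxy group and a hydrogen. C1 bears a hydrogen, and C8 bears a trifluoromethyl group.

What is the product? It is an open-chain ketone with O2 as its carbonyl oxygen. The methoxy group and the ketone carbon C8 stand trans across the alkene, as drawn, and C4 is no stereocentre here.

What becomes of the bonds that remain between these atoms? O2-C8 rises to a double bond. C1-C4 rises to a double bond. C8-C1 drops to a single bond.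

Barriers are heights above the reactant at its lowest located minimum; the barriers told here are electronic energies, all at B3LYP-D3(BJ)/def2-SVP; the geometries are those optimised in the gas phase, and a solvent model enters by single-point energies on them. For this step a barrier of 8.6 kcal/mol in the gas phase stands beside one of 7.1 kcal/mol in a conductor-like polarizable continuum model of toluene; the shift with the change of medium is -1.5 kcal/mol. In the class as counted, 318 steps, the median of the shifts is -0.9 kcal/mol, and -1.3 kcal/mol to -0.4 kcal/mol is the span of eight in ten; this step is one of the counted; it lies below that span. As for a further step of this class, take 0.9 kcal/mol off its barrier in the gas phase to estimate the one in the conductor-like model of toluene, in most cases within 0.5 kcal/mol (so far does the span reach from its median); what the margin covers is the shift's spread among the counted steps, not a model's error; with 0.5 kcal/mol of margin on 0.9 kcal/mol, eight cases of ten share the sign of the shift, while its size runs from -1.3 kcal/mol to -0.4 kcal/mol. For the step at hand, 8.6 kcal/mol less 0.9 kcal/mol gives 7.7 kcal/mol; the barrier computed in the conductor-like model of toluene is 7.1 kcal/mol, and that leaves 0.6 kcal/mol, outside the margin; the barrier in the gas phase, left as it is, lies 1.5 kcal/mol from the value computed in the conductor-like model of toluene.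

How often such an estimate holds was counted on some computed cases of the class; for further cases it may hold less often.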